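Read from the labels of `C[C@:8](O)([O:9]N)[CH:2]=[O:3]>>C[C@@:8]1(O)[O:3][C@H:2]1[O:9]N`, C2-O9 forms, C8-O3 forms and C8-O9 breaks. The steps classed with this one are steps that start from one molecule, taken from two public data sets and computed anew; they share one pattern of bonds with it: two carbon-oxygen bonds form, a carbon-oxygen bond breaks and a carbon-oxygen double bond becomes a single bond. Of a structure only the changing bonds, and which of them have an atom in common, decide on membership; 10 non-hydrogen atoms is the largest member's size. The reactant `C[C@:8](O)([O:9]N)[CH:2]=[O:3]` is one open-chain molecule built around C8, a carbon with four different substituents: a methyl group, a hydroxyl group, the aminooxy oxygen O9 and the aldehyde carbon C2. O9 is bonded to C8 and to the nitrogen of an amino group. C2 bears one hydrogen, is doubly bonded to O3 and is directly bonded to C8. The two oxygens O9 and O3 stand on adjacent carbons. At the saddle point the reacting atoms C2, O3, C8 and O9 form a ring of four atoms. C2-O3 drops to a single bond. The product `C[C@@:8]1(O)[O:3][C@H:2]1[O:9]N` is an epoxide: its new three-membered ring consists of C2, O3 and C8. C8 bears the methyl and hydroxyl groups in addition to the ring oxygen O3, and C2 bears its hydrogen and the aminooxy group, attached through O9. Both ring carbons are stereocentres as drawn. In this class one molecule passes through the saddle point; its barriers here are measured from the minimum at the reactant end of the path, at B3LYP-D3(BJ)/def2-SVP, gas phase, on that level's own geometries and harmonic frequencies. Vibrations keep half a quantum each even at absolute zero: the zero-point energy; its change on the way to the saddle point goes into the barrier. For this step the calculation gives 52.8 kcal/mol in electronic energy and 51.5 kcal/mol with zero-point energy: its correction is -1.3 kcal/mol. -1.8 kcal/mol is the median correction over 65 of the class's steps, and -3.2 kcal/mol to -1.1 kcal/mol holds four in five of them; the step told here lies inside that range. With 1.8 kcal/mol taken off, the electronic barrier met the barrier with zero-point energy within 1.4 kcal/mol in at least four of five counted steps; the same serves for a further step of the class. On this step the rule predicts 51.0 kcal/mol, the calculation finds 51.5 kcal/mol, 0.5 kcal/mol away, inside the margin.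

How often such an estimate holds was counted on some computed cases of the class; for further cases it may hold less often.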